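What could the forecaster see? The drawn structures, the bonds that change, the level and the medium, and what was asked. What it could not see was any number from the calculation. Here is the step as drawn: `CO[C@@H]1[C@@H](C)[C@@H:4]2[CH:1]=[CH:2][C@H:3]1[N:8]=[N:9]2>>CO[C@@H]1[C@@H](C)[CH:4]=[CH:1][CH:2]=[CH:3]1.[N:9]#[N:8]`. The step drawn here, read from left to right, is a retro-Diels-Alder loss of dinitrogen from the bridged adduct of an azine and an alkene or allene.

Reading the drawing takes no computer. C3 and C4 are the two bridgeheads, and each carries one nitrogen of the bridge: N8 sits on C3 and N9 on C4. On the other side of the ring, C4 is joined to C1 and C3 to C2, and C2-C1 is drawn as a double bond. The methoxy group stands on the ring carbon next to C3, and the methyl group on the ring carbon next to C4. Two bonds break, C4-N9 and N8-C3. In the drawn product C4-C1 and C3-C2 are double bonds, C2-C1 is a single bond, and N9-N8 is the triple bond of dinitrogen. None of this says how far the breaking bonds stretch at the saddle point, what the transition state looks like, or how high the barrier stands.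

The forecaster reasoned that the release of triple-bonded dinitrogen should make the step strongly exergonic. It concluded that the transition state would come early, with the breaking bonds only modestly stretched. The forecaster expected the two bonds to be nearly equal in length, with the bond at C3 slightly longer beside the methoxy group. The forecaster judged the barrier from the mistaken thought that bridged compounds of this kind should lose dinitrogen on gentle heating and survive at room temperature, whereas such adducts generally lose it even below room temperature.

Each of these claims needs a number. What marks the saddle point? It has a single imaginary frequency of 494i cm-1. How far has C4-N9 stretched there? The optimised structures carry a C4-N9 distance of 1.52 Å at the reactant end of the path. Next comes a C4-N9 distance of 1.82 Å at the transition state, and the forecast of 1.90 Å for C4-N9 was 0.08 Å too long, which counts as a hit. The same question goes to N8-C3. The calculation has an N8-C3 distance of 1.52 Å at the reactant end of the path, and then an N8-C3 distance of 1.82 Å at the transition state. The forecast of 1.92 Å for N8-C3 was 0.10 Å too long, which counts as a hit. C4-N9 at the transition state, 1.82 Å, and N8-C3, 1.82 Å, are about the same.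

Distances alone leave open how much bonding remains. Bond orders are Wiberg bond orders in the IAO basis and charges are IAO charges, at B3LYP-D3(BJ)/def2-SVP. The transition state has a C4-N9 bond order of 0.59 at the transition state and an N8-C3 bond order of 0.59. The carbon framework at that point shows a C4-C1 bond order of 1.24, a C3-C2 bond order of 1.25 and a C2-C1 bond order of 1.60. The nitrogen pair shows an N9-N8 bond order of 2.32. What do these values add up to for the look of the transition state? On average the two breaking bonds stand at 36% of their change in bond order, and the blind forecast that the transition state would be early holds: this is an early transition state. How do the two bonds move along the way? Along the path N8-C3 and C4-N9 change together, and along the path the bonds change in one stage. In the motion across the saddle point, C4-N9 makes up 52% of the stretching of the two breaking bonds in the imaginary mode, and N8-C3 makes up 48% of the stretching of the two breaking bonds in the imaginary mode.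

Has charge moved on the atoms that part company? For C4 the calculation has a charge of -0.06 e on C4 at the reactant end of the path and a charge of -0.07 e on C4 at the transition state. For N9 it has a charge of -0.10 e on N9 at the reactant end of the path and a charge of -0.08 e on N9 at the transition state.

That leaves the energies, and a convention has to be fixed for them: the level is ωB97M-V/def2-TZVP//B3LYP-D3(BJ)/def2-SVP in the gas phase, the energies are given in free energy (low modes after Grimme, 1 M) and a barrier is counted from the minimum at the reactant end of the path, unless something else is named. For the step as a whole the calculation gives a reaction energy that comes to -46.5 kcal/mol between the minima at the two ends of the path, in free energy (low modes after Grimme, 1 M) at ωB97M-V/def2-TZVP//B3LYP-D3(BJ)/def2-SVP in the gas phase. How high is the barrier, and how much does the answer depend on the functional? One set of structures, the saddle point and the minima on both sides as optimised at B3LYP-D3(BJ)/def2-SVP, gives a barrier in free energy (low modes after Grimme, 1 M) above the minimum at the reactant end of the path in the gas phase of 4.5 kcal/mol at B3LYP-D3(BJ)/def2-SVP, 3.7 kcal/mol at B3LYP/6-31G(d), 6.8 kcal/mol at M06-2X/6-311+G(d,p), 8.2 kcal/mol at ωB97X-D/6-311+G(d,p) and 7.8 kcal/mol at ωB97M-V/def2-TZVP. The blind forecast of 25.0 kcal/mol for the barrier in free energy (low modes after Grimme, 1 M) above the minimum at the reactant end of the path at ωB97M-V/def2-TZVP//B3LYP-D3(BJ)/def2-SVP in the gas phase was 17.2 kcal/mol too high.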